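Which bonds change in the step `CC[B:9](CC)[C@H:4]1[CH:3]=[CH:8][CH:1]=[C:5]1C(F)(F)F>>CC[B:9](CC)[C@@H:3]1[CH:4]=[C:5](C(F)(F)F)[CH:1]=[CH:8]1`, and what barrier does it have? The boron atom B9 carries two ethyl groups and stands on C4, a ring carbon that also bears one hydrogen. Of the two ring neighbours of C4, C5 bears the trifluoromethyl group and C3 bears a hydrogen. As drawn, from left to right, this step is a [1,5]-sigmatropic shift of a boryl group around a cyclopentadiene ring. The reactant is a five-membered carbon ring with C4 as its one saturated member; its double bonds are C3-C8 and C1-C5, linked through the single bond C8-C1, and C8 and C1 each bear one hydrogen. The bond B9-C4 breaks and the bond B9-C3 forms, which places the boron on the ring neighbour that bears hydrogen. C3-C8 drops to a single bond and C1-C5 drops to a single bond, while C4-C5 rises to a double bond and C8-C1 rises to a double bond. The product has C3 as its saturated ring carbon, bearing B9 and one hydrogen, and C4, with one hydrogen, now lies between C3 and the trifluoromethyl-bearing C5. On geometries from B3LYP-D3(BJ)/def2-SVP throughout: electronic energies in the gas phase, with barriers from the reactant at its lowest located minimum. +0.2 kcal/mol: by so much this step's barrier moves from B3LYP/def2-SVP, 6.7 kcal/mol, to B3LYP-D3(BJ)/def2-SVP, 6.9 kcal/mol. In its class 92 steps are computed alike, median move +0.1 kcal/mol; the middle eight tenths reach from -0.9 kcal/mol to +0.8 kcal/mol: this step lies inside that span. In the median the class hardly moves, by +0.1 kcal/mol: what matters is the allowance; for a next step computed alike, put the B3LYP-D3(BJ)/def2-SVP barrier at the B3LYP/def2-SVP barrier plus the class's median, allowance 1.0 kcal/mol: in eight of ten cases or more a counted step stayed within the allowance. The bare distance between this step's two barriers is 0.2 kcal/mol; counting the median in, the sum is 6.8 kcal/mol, the distance 0.1 kcal/mol: within the allowance. This step does not belong to the 92 steps counted.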